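A: Look at `N#C[C:3]1=[C:1](C#N)[C@:9]2(c3cccc(Cl)c3)[CH:2]=[CH:10][C@H:4]1[CH2:5][CH2:11]2>>N#C[c:3]1[c:1](C#N)[c:9](-c2cccc(Cl)c2)[cH:2][cH:10][cH:4]1.[CH2:5]=[CH2:11]`. C9 carries the chlorophenyl group and stands next to C1, which bears a cyano group. C4 carries a hydrogen and stands next to C3, which bears the other cyano group. C2 sits on C9, C10 on C4, and a double bond joins them.

B: And the other link between C9 and C4?

A: That is the two-carbon bridge: C11 sits on C9, C5 on C4. C9-C11 and C4-C5 break, and C5-C11 rises to a double bond. That releases ethene, `C=C`, and C9, C1, C3, C4, C10 and C2 become the ring of the arene `N#Cc1cccc(-c2cccc(Cl)c2)c1C#N`. The step drawn here, read from left to right, is a retro-Diels-Alder loss of an alkene from a bicyclooctadiene to an arene.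

B: Which level supplied the geometries?

A: The saddle point and the minima on both sides were optimised at B3LYP-D3(BJ)/def2-SVP; every other level below is a single point on those geometries.

B: Then the open questions: how high is the barrier at each level, and which sign does the reaction energy take? Start with the level of the geometries.

A: What follows is electronic energy at B3LYP-D3(BJ)/def2-SVP in the gas phase wherever nothing else is named, with each barrier counted from the reactant at its lowest located minimum. The calculation gives a barrier of 28.4 kcal/mol in electronic energy above the reactant at its lowest located minimum at B3LYP-D3(BJ)/def2-SVP in the gas phase. Beside it stands a reaction energy of -0.4 kcal/mol in electronic energy between the separate, relaxed molecules of the two sides at B3LYP-D3(BJ)/def2-SVP in the gas phase.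

B: What comes out at B3LYP/6-31G(d)?

A: That single point yields a barrier of 28.9 kcal/mol in electronic energy above the reactant at its lowest located minimum at B3LYP/6-31G(d)//B3LYP-D3(BJ)/def2-SVP in the gas phase. For the two sides of the step it has a reaction energy of -9.6 kcal/mol in electronic energy between the separate, relaxed molecules of the two sides at B3LYP/6-31G(d)//B3LYP-D3(BJ)/def2-SVP in the gas phase. Going from B3LYP-D3(BJ)/def2-SVP to B3LYP/6-31G(d)//B3LYP-D3(BJ)/def2-SVP, in electronic energy in the gas phase, moves the barrier, counted from the reactant at its lowest located minimum, by 0.5 kcal/mol, which counts as about the same.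

B: And at M06-2X/6-31G(d)?

A: The saddle point carries a barrier of 33.8 kcal/mol in electronic energy above the reactant at its lowest located minimum at M06-2X/6-31G(d)//B3LYP-D3(BJ)/def2-SVP in the gas phase. Paired with it comes a reaction energy of 4.5 kcal/mol in electronic energy between the separate, relaxed molecules of the two sides at M06-2X/6-31G(d)//B3LYP-D3(BJ)/def2-SVP in the gas phase. Going from B3LYP-D3(BJ)/def2-SVP to M06-2X/6-31G(d)//B3LYP-D3(BJ)/def2-SVP, in electronic energy in the gas phase, raises the barrier, counted from the reactant at its lowest located minimum, by 5.4 kcal/mol.

B: Now M06-2X/def2-TZVP: what does it give?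

A: This single point returns a barrier of 31.8 kcal/mol in electronic energy above the reactant at its lowest located minimum at M06-2X/def2-TZVP//B3LYP-D3(BJ)/def2-SVP in the gas phase. Next to it stands a reaction energy of -0.2 kcal/mol in electronic energy between the separate, relaxed molecules of the two sides at M06-2X/def2-TZVP//B3LYP-D3(BJ)/def2-SVP in the gas phase. Going from B3LYP-D3(BJ)/def2-SVP to M06-2X/def2-TZVP//B3LYP-D3(BJ)/def2-SVP, in electronic energy in the gas phase, raises the barrier, counted from the reactant at its lowest located minimum, by 3.5 kcal/mol.

B: Two levels are left. Take PBE0-D3(BJ)/def2-SVP.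

A: It delivers a barrier of 34.6 kcal/mol in electronic energy above the reactant at its lowest located minimum at PBE0-D3(BJ)/def2-SVP//B3LYP-D3(BJ)/def2-SVP in the gas phase. Its counterpart for the two sides is a reaction energy of 9.8 kcal/mol in electronic energy between the separate, relaxed molecules of the two sides at PBE0-D3(BJ)/def2-SVP//B3LYP-D3(BJ)/def2-SVP in the gas phase. Going from B3LYP-D3(BJ)/def2-SVP to PBE0-D3(BJ)/def2-SVP//B3LYP-D3(BJ)/def2-SVP, in electronic energy in the gas phase, raises the barrier, counted from the reactant at its lowest located minimum, by 6.2 kcal/mol.

B: And ωB97X-D/6-311+G(d,p)?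

A: Here the saddle point has a barrier of 35.8 kcal/mol in electronic energy above the reactant at its lowest located minimum at ωB97X-D/6-311+G(d,p)//B3LYP-D3(BJ)/def2-SVP in the gas phase. Its partner is a reaction energy of 3.4 kcal/mol in electronic energy between the separate, relaxed molecules of the two sides at ωB97X-D/6-311+G(d,p)//B3LYP-D3(BJ)/def2-SVP in the gas phase. Going from B3LYP-D3(BJ)/def2-SVP to ωB97X-D/6-311+G(d,p)//B3LYP-D3(BJ)/def2-SVP, in electronic energy in the gas phase, raises the barrier, counted from the reactant at its lowest located minimum, by 7.4 kcal/mol. Outside that comparison, ωB97M-V/def2-TZVP, which benchmarks usually find more accurate, gives this step a barrier of 35.2 kcal/mol and a reaction energy of +3.4 kcal/mol on the same geometries. Whether the step is uphill or downhill therefore depends on the level.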